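`C[CH2:7][OH:1].Fc1ccc([C:2](C2CC2)=[O:8])cc1`

Let me start from what is drawn. C7 carries a methyl group, a hydrogen, H7 and O1. O1 carries H1. C2 sits on the other molecule. It carries a cyclopropyl ring and a fluorophenyl ring, with fluorine para to C2. O8 is joined to C2 by a double bond. I write the whole step down: `C[CH2:7][OH:1].Fc1ccc([C:2](C2CC2)=[O:8])cc1>>C[CH:7]=[O:1].Fc1ccc([C@@H:2](C2CC2)[OH:8])cc1`. As drawn, from left to right, this step is an uncatalysed transfer of two hydrogens from an alcohol to a carbonyl group.

I list the changes. H7-C7 breaks. O1-H1 breaks. H7-C2 forms. H1-O8 forms. So two bonds form and two break, and C2 and O8 end up in an alcohol.

What would someone with only these structures say? The forecaster reasoned that with no metal or acid both hydrogens would have to move through one cyclic arrangement. It reasoned that the barrier would pay for a partly broken carbon-hydrogen bond. The forecaster thought that conjugation with the ring and donation from the cyclopropyl group would make the ketone a reluctant acceptor. It expected the step to be somewhat endothermic, so the transition state should lie late. The forecaster reasoned that H1 would move first and cheaply between the two oxygens. H7 would then leave C7. The closing of H7 onto C2 would be the latest event. That sequence should divide the path into two recognisable stages.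

Now I walk the path. I fix my terms: unless something else is named, barriers are counted from the complex of the two partners and given in electronic energy, in the gas phase, at B3LYP-D3(BJ)/def2-SVP. One more term: by bond order is meant the Wiberg bond order in the IAO basis.

My eye goes to H7 and H1: at 3% of the stretch of the path in which the bonds change, the electronic energy at B3LYP-D3(BJ)/def2-SVP in the gas phase is 11.3 kcal/mol above the complex of the two partners, with H7-C2 at 1.93 Å (bond order 0.04), H1-O8 at 1.62 Å (0.11), H7-C7 at 1.10 Å (0.90), O1-H1 at 0.98 Å (0.76).

Where does the transition state lie? The transition state lies at 49% of the stretch of the path in which the bonds change. On its position, the blind forecast that the transition state would be late does not hold: the four forming and breaking bonds have made 54% of their change in bond order at the transition state, on average: by that measure (under 40% early, over 60% late) it is central; where it lies on the way, in per cent of the stretch, is another measure.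

Do the bonds change together or one after the other? Along the path H1-O8 and H7-C2 change together. I check the two bonds at H7: H7-C7 and H7-C2 are about equally far along at the transition state. The blind forecast that H7-C7 would change before H7-C2 along the path stays open: the calculation does not settle it. Regarding the shape of the whole path, the forecast that the path would run in two stages does not hold: the path runs in one stage.

How high is the top? The calculation gives a barrier of 38.6 kcal/mol in electronic energy above the complex of the two partners at ωB97M-V/def2-TZVP//B3LYP-D3(BJ)/def2-SVP in the gas phase. Beside it stands a barrier of 34.7 kcal/mol in electronic energy above the complex of the two partners at B3LYP-D3(BJ)/def2-SVP in the gas phase. The blind forecast of 38.0 kcal/mol for the barrier in electronic energy above the complex of the two partners at B3LYP-D3(BJ)/def2-SVP in the gas phase was 3.3 kcal/mol too high.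

Beyond the top I check H7-C7 and O1-H1: at 74% of the stretch of the path in which the bonds change, the electronic energy at B3LYP-D3(BJ)/def2-SVP in the gas phase is 25.6 kcal/mol above the complex of the two partners, with H7-C2 at 1.12 Å (bond order 0.79), H1-O8 at 0.99 Å (0.73), H7-C7 at 1.66 Å (0.12), O1-H1 at 1.54 Å (0.14). At 74% of that stretch the path is not yet at its end: the energy there lies 18.1 kcal/mol above the minimum at the product end of the path. The step as a whole has a reaction energy that comes to 7.5 kcal/mol in electronic energy between the minima at the two ends of the path at B3LYP-D3(BJ)/def2-SVP in the gas phase.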